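`[OH+]=C(/[CH:7]=[CH:5]/Cl)/[CH:9]=[CH:6]/C(F)(F)F`

Look at the cation before you look at any energy. A central carbon carries the positively charged oxygen and two arms. On one arm, C7 stands next to that central carbon and is double-bonded to C5, which bears the chlorine. On the other arm, C9 stands next to the central carbon and is double-bonded to C6, which bears the trifluoromethyl group. Written out, the step is `[OH+]=C(/[CH:7]=[CH:5]/Cl)/[CH:9]=[CH:6]/C(F)(F)F>>OC1=[CH:9][C@@H:6](C(F)(F)F)[C@H:5](Cl)[CH+:7]1`.

The step drawn here, read from left to right, is a Nazarov cyclisation.

What has to change? C5-C6 forms, joining the two substituted arm ends. C5-C7 drops to a single bond, C9-C6 drops to a single bond, the carbon-oxygen bond drops to a single bond, and the bond from the central carbon to C9 rises to a double bond. The product holds a five-membered ring, and its formal positive charge stands on C7.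

How high is the barrier to this step? And what do you mean by "the barrier" when one saddle point can carry several numbers? You need a convention: unless something else is named, an energy here is an electronic energy at ωB97M-V/def2-TZVP on geometries from B3LYP-D3(BJ)/def2-SVP in the gas phase, and a barrier is counted from the reactant at its lowest located minimum.

Begin with the plainest kind of energy. For this step, the calculation gives a barrier in electronic energy above the reactant at its lowest located minimum at ωB97M-V/def2-TZVP//B3LYP-D3(BJ)/def2-SVP in the gas phase that comes to 22.7 kcal/mol. What happens when you count the zero-point vibrations? The saddle point then stands at a barrier in electronic energy with zero-point energy above the reactant at its lowest located minimum at ωB97M-V/def2-TZVP//B3LYP-D3(BJ)/def2-SVP in the gas phase that comes to 21.7 kcal/mol. Next, take enthalpy, where you have a barrier in enthalpy above the reactant at its lowest located minimum at ωB97M-V/def2-TZVP//B3LYP-D3(BJ)/def2-SVP in the gas phase that comes to 21.0 kcal/mol. On the smaller basis and functional, going from electronic energy to enthalpy at B3LYP-D3(BJ)/def2-SVP in the gas phase lowers the barrier, counted from the reactant at its lowest located minimum, by 1.7 kcal/mol.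

And free energy? The harmonic treatment yields a barrier in free energy (harmonic, 1 atm) above the reactant at its lowest located minimum at ωB97M-V/def2-TZVP//B3LYP-D3(BJ)/def2-SVP in the gas phase that comes to 22.9 kcal/mol. What about the soft vibrations? In the treatment after Grimme, each vibration's entropy lies between that of a harmonic oscillator and that of a free rotor, the softer the vibration the closer to the rotor, while zero-point energy and enthalpy stay harmonic. With that treatment, the step has a barrier in free energy (low modes after Grimme, 1 atm) above the reactant at its lowest located minimum at ωB97M-V/def2-TZVP//B3LYP-D3(BJ)/def2-SVP in the gas phase that comes to 22.6 kcal/mol.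

Now change the standard state. The harmonic route gives you a barrier in free energy (harmonic, 1 M) above the reactant at its lowest located minimum at ωB97M-V/def2-TZVP//B3LYP-D3(BJ)/def2-SVP in the gas phase that comes to 22.9 kcal/mol. The route after Grimme gives you a barrier in free energy (low modes after Grimme, 1 M) above the reactant at its lowest located minimum at ωB97M-V/def2-TZVP//B3LYP-D3(BJ)/def2-SVP in the gas phase that comes to 22.6 kcal/mol.

From where are you counting? Each barrier so far starts from the reactant at its lowest located minimum. The path itself begins at a minimum of its own, and from that point you find a barrier in electronic energy above the minimum at the reactant end of the path at ωB97M-V/def2-TZVP//B3LYP-D3(BJ)/def2-SVP in the gas phase that comes to 21.2 kcal/mol.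

Where does the step lead? The step has a reaction energy of 8.5 kcal/mol in electronic energy between the minima at the two ends of the path at B3LYP-D3(BJ)/def2-SVP in the gas phase. It shows a reaction energy of 5.5 kcal/mol in electronic energy between the minima at the two ends of the path at ωB97M-V/def2-TZVP//B3LYP-D3(BJ)/def2-SVP in the gas phase.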